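Let us put the step on the board: `C[C:9]#[N+:3][S-:1].C[C:5](C)=[N:6]C1CC1>>C[C:9]1=[N:3][S:1][N:6](C2CC2)[C:5]1(C)C`. Two bonds have to be made, C9-C5 and S1-N6, and none has to be broken outright. C9-N3 is drawn as a triple bond on the left and as a double bond on the right, while C5-N6 drops to a single bond. The positive charge on N3 and the negative charge on S1 are gone in the product, whose five-membered ring runs through C9, N3, S1, N6 and C5. C9 carries the methyl group, C5 carries two methyl groups, and N6 keeps its cyclopropyl group.

As drawn, from left to right, this step is a 1,3-dipolar cycloaddition of a nitrile sulfide to an imine. This way round is one of two ways in which these two partners could add; calculation alone does not settle which way such partners take in an experiment.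

We have one set of structures to work with: the saddle point and the minima on both sides are optimised at B3LYP-D3(BJ)/def2-SVP. Every other level we meet today is a single point on those structures. How high is the barrier, what is the reaction energy, and how far do these numbers differ from level to level?

The setting, unless another is named: electronic energy, B3LYP-D3(BJ)/def2-SVP, the gas phase, with a barrier measured from the separated molecules.

We start at the geometry's own level. The calculation gives the saddle point a 15.2 kcal/mol barrier in electronic energy above the separated molecules at B3LYP-D3(BJ)/def2-SVP in the gas phase. For the whole step we have a reaction energy of -24.7 kcal/mol in electronic energy between the separate, relaxed molecules of the two sides at B3LYP-D3(BJ)/def2-SVP in the gas phase.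

What does B3LYP/6-31G(d) make of the same structures? Here the step carries a 26.7 kcal/mol barrier in electronic energy above the separated molecules at B3LYP/6-31G(d)//B3LYP-D3(BJ)/def2-SVP in the gas phase. The two sides come out with a reaction energy of -12.6 kcal/mol in electronic energy between the separate, relaxed molecules of the two sides at B3LYP/6-31G(d)//B3LYP-D3(BJ)/def2-SVP in the gas phase. For this saddle point, going from B3LYP-D3(BJ)/def2-SVP to B3LYP/6-31G(d)//B3LYP-D3(BJ)/def2-SVP, in electronic energy in the gas phase, raises the barrier, counted from the separated molecules, by 11.5 kcal/mol.

Now we change the functional's name and leave the basis set's name alone. What barrier stands on the board now? On those geometries we get a 21.1 kcal/mol barrier in electronic energy above the separated molecules at M06-2X/6-31G(d)//B3LYP-D3(BJ)/def2-SVP in the gas phase. The step as a whole has a reaction energy of -29.4 kcal/mol in electronic energy between the separate, relaxed molecules of the two sides at M06-2X/6-31G(d)//B3LYP-D3(BJ)/def2-SVP in the gas phase. On the same saddle point, going from B3LYP-D3(BJ)/def2-SVP to M06-2X/6-31G(d)//B3LYP-D3(BJ)/def2-SVP, in electronic energy in the gas phase, raises the barrier, counted from the separated molecules, by 5.9 kcal/mol.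

One entry remains, with the functional's name kept and the basis set's name changed. What do those geometries give here? We write down a 23.0 kcal/mol barrier in electronic energy above the separated molecules at M06-2X/def2-TZVP//B3LYP-D3(BJ)/def2-SVP in the gas phase. Beside it goes a reaction energy of -28.4 kcal/mol in electronic energy between the separate, relaxed molecules of the two sides at M06-2X/def2-TZVP//B3LYP-D3(BJ)/def2-SVP in the gas phase. For this last pair of levels, going from B3LYP-D3(BJ)/def2-SVP to M06-2X/def2-TZVP//B3LYP-D3(BJ)/def2-SVP, in electronic energy in the gas phase, raises the barrier, counted from the separated molecules, by 7.8 kcal/mol.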